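The question: how large is the difference in the barrier of this step between two levels of theory, does the step go with its class, and what is to be allowed for on a next step of that class? In `C[C@H:2]([C:4]#N)[C@@H:3](O)[C:1](=O)O>>C/[CH:2]=[CH:3]\O.N#[C:4][C:1](=O)O`, C3 carries a hydroxyl group, one hydrogen and the carboxyl carbon C1, and its neighbour C2 carries a methyl group, one hydrogen and the cyano group, bound through its carbon C4. A class means here the same pattern of bonds that form, break or change their order, between the same elements; its members are steps of two public data sets, computed anew.

The reactant is a neutral open-chain hydroxy acid with a nitrile on the carbon next to the alcohol carbon, and both C2 and C3 are drawn as stereocentres. The carboxyl group stays whole on C1, the cyano group keeps its triple bond to nitrogen on C4, and the hydroxyl group stays on C3. Four bonds change, all of them between these four carbons. The bond C3-C1 breaks, and the bond C2-C4 breaks as well. C1-C4 forms in the same step, and the cyano group thereby passes from C2 to the carboxyl carbon. C3-C2 rises to a double bond. At the saddle point the reacting atoms C1, C2, C3 and C4 form a ring of four atoms. One molecule gives two neutral products: the enol `C/[CH:2]=[CH:3]\O`, drawn with its methyl and hydroxyl groups on the same side of the new double bond, with hydrogen and methyl on C2 and hydrogen and hydroxyl on C3, and the acid `N#CC(=O)O`, with the cyano group directly on the carboxyl carbon.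

On geometries from B3LYP-D3(BJ)/def2-SVP throughout: electronic energies in the gas phase, with barriers from the minimum at the reactant end of the path. -0.6 kcal/mol: by so much this step's barrier moves from B3LYP/def2-SVP, 93.0 kcal/mol, to B3LYP-D3(BJ)/def2-SVP, 92.4 kcal/mol. In its class, 413 steps computed alike, the same change comes to -0.5 kcal/mol in the median and to between -1.3 kcal/mol and +0.1 kcal/mol in eight of ten: this step lies inside that span. Between B3LYP/def2-SVP and B3LYP-D3(BJ)/def2-SVP the class's median move is small, -0.5 kcal/mol: on a next step of this class computed alike it is the allowance that counts: 0.8 kcal/mol around the barrier at B3LYP/def2-SVP with the median added, as in eight of ten or more of these steps. This step's own sum, 92.5 kcal/mol, misses its barrier at B3LYP-D3(BJ)/def2-SVP by 0.1 kcal/mol: within the allowance; with nothing added the two barriers lie 0.6 kcal/mol apart; this step is one of the 413 steps counted.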